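`Clc1ccc([C@H:5]([O:2][CH:9]=[CH2:1])[CH:8]=[CH2:4])cc1>>Clc1ccc(/[CH:5]=[CH:8]/[CH2:4][CH2:1][CH:9]=[O:2])cc1` The reactant is drawn as a vinyl ether of an allylic alcohol whose oxygen-bearing carbon also holds a para-chlorophenyl ring; the product is an aldehyde joined through two methylene groups to a styrene-type double bond. One bond forms, C1-C4, and one bond breaks, O2-C5. Of the bond between the two terminal methylene carbons and the bond between the ether oxygen and the benzylic carbon, which has come furthest in bond order at the transition state?

The reacting atoms form a ring of six atoms at the transition state, in a chair shape.

The Wiberg bond orders (IAO basis, at B3LYP-D3(BJ)/def2-SVP) of the bonds that change, each at the reactant end of the path, at the transition state and at the product end: C1-C4 0.00, 0.24, 0.99; O2-C5 0.93, 0.40, 0.00; C9-O2 1.05, 1.37, 1.94; C5-C8 1.00, 1.30, 1.84; C1-C9 1.89, 1.57, 0.99; C8-C4 1.96, 1.63, 1.04. O2-C5 is the link of the ether oxygen to the benzylic carbon, C1-C4 the link of the vinyl terminus to the allyl terminus, and the calculation finds that at the transition state O2-C5, which breaks, has gone through 57% of its change in bond order, the most among the bonds that form or break, and C1-C4, which forms, through 24%, the least.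

In e, and once more in the order reactant end of the path, transition state, product end, the labelled atoms bear these IAO charges, at B3LYP-D3(BJ)/def2-SVP: C1 -0.36, -0.32, -0.29; C9 0.07, 0.13, 0.27; O2 -0.33, -0.43, -0.37; C5 0.10, 0.02, -0.14; C8 -0.13, -0.15, -0.13; C4 -0.29, -0.23, -0.23. O2 is the ether oxygen of the drawing, placed between the vinyl carbon C9 and the benzylic carbon C5, and it is drawn as the carbonyl oxygen of the aldehyde on the product side; among the labelled atoms O2 has become more negative by 0.10 e on the way to the transition state, more than any other. By the transition state about half of the shift in charge on the labelled atoms has taken place. The Wiberg orders of an atom's own changing bonds, summed at the reactant end of the path, then at the transition state, then at the product end: O2 (O2-C5 and C9-O2): 1.98, 1.77, 1.94, with its lowest value at the transition state.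

For the passage of the vinyl ether through the chair-shaped ring of six atoms to the aldehyde, the computed cost is a 30.3 kcal/mol barrier in electronic energy above the reactant at its lowest located minimum at ωB97M-V/def2-TZVP//B3LYP-D3(BJ)/def2-SVP in the gas phase.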